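Start with the ring, `CC[C:10]1=[CH:7][C:4](=[O:3])[C:5](=[O:9])[O:8]1`, and read what sits where. It has five members. C10 carries the ethyl group and is double-bonded to C7, which bears a single hydrogen. C7 is joined to C4, a ketone carbon with O3 on it. C4 is joined to C5, a carbonyl carbon with O9 on it, and C5 is bonded to the ring oxygen O8, which is bonded to C10. You therefore have two carbonyl groups side by side, with the ring oxygen next to one of them.

Now the step as drawn: `CC[C:10]1=[CH:7][C:4](=[O:3])[C:5](=[O:9])[O:8]1>>CC[C:10]([CH:7]=[C:4]=[O:3])=[O:8].[C-:5]#[O+:9]`. The step drawn here, read from left to right, is a loss of carbon monoxide from a furan-2,3-dione to an alpha-oxoketene.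

What has to happen to the bonds? O8-C5 breaks and C5-C4 breaks, so C5 departs with O9 as carbon monoxide, with C5-O9 rising to a triple bond. In the fragment that remains, O8-C10 rises to a double bond, C7-C10 drops to a single bond and C4-C7 rises to a double bond. The drawings alone give you no heights. How high is the saddle point between these two sides, and what becomes of that number at another level?

The saddle point and the minima on both sides were optimised at B3LYP-D3(BJ)/def2-SVP in the gas phase, and each other level here is a single point on those geometries. For the energies, what follows is electronic energy at B3LYP-D3(BJ)/def2-SVP in the gas phase wherever nothing else is named, with each barrier counted from the reactant at its lowest located minimum.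

How high, then? The calculation finds a 27.0 kcal/mol barrier in electronic energy above the reactant at its lowest located minimum at B3LYP-D3(BJ)/def2-SVP in the gas phase. And for the overall step? You get a 20.6 kcal/mol reaction energy in electronic energy between the separate, relaxed molecules of the two sides at B3LYP-D3(BJ)/def2-SVP in the gas phase.

Next, what does the dispersion term do? For the saddle point you now read a 27.1 kcal/mol barrier in electronic energy above the reactant at its lowest located minimum at B3LYP/def2-SVP//B3LYP-D3(BJ)/def2-SVP in the gas phase. At B3LYP-D3(BJ)/def2-SVP, in electronic energy, the D3(BJ) dispersion term moves the barrier, counted from the reactant at its lowest located minimum, by 0.1 kcal/mol, which counts as about the same. The overall step comes to a 17.6 kcal/mol reaction energy in electronic energy between the separate, relaxed molecules of the two sides at B3LYP/def2-SVP//B3LYP-D3(BJ)/def2-SVP in the gas phase.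

What does the last level make of the saddle point? Its answer is a 29.8 kcal/mol barrier in electronic energy above the reactant at its lowest located minimum at M06-2X/6-31G(d)//B3LYP-D3(BJ)/def2-SVP in the gas phase. In electronic energy in the gas phase, the change from B3LYP-D3(BJ)/def2-SVP to M06-2X/6-31G(d)//B3LYP-D3(BJ)/def2-SVP raises the barrier, counted from the reactant at its lowest located minimum, by 2.9 kcal/mol. And for the overall step, the calculation arrives at a 19.0 kcal/mol reaction energy in electronic energy between the separate, relaxed molecules of the two sides at M06-2X/6-31G(d)//B3LYP-D3(BJ)/def2-SVP in the gas phase.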